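I start with what the forecaster could see. It had the drawn structures, the list of bonds that change, the method and the medium. It had no energy, no length, no bond order from any calculation. I put myself in the same seat and read the structures.

The reactant is `[H]/N=[C:7](C)/[C:8](C)=[C:9](/O)[O:6]C`. C7 is the imine carbon. It carries a methyl group and is joined to C8. C8 carries a methyl group too and is doubly bonded to C9. C9 carries a hydroxy group and the methoxy oxygen O6. The products are `[H]/N=[C:7](\C)[O:6]C` and `C[C:8]#[C:9]O`. In one of them O6 sits on C7. In the other, C8 and C9 stay joined and are drawn with a triple bond.

I commit to the bookkeeping. C7-O6 forms. C8-C7 breaks. C9-O6 breaks. The methoxy group moves from one carbon to the other, and the molecule splits in two. The reacting atoms are C7, C8, C9 and O6, and at the transition state they make a ring of four atoms.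

Now the forecast. The forecaster reasoned that a lone pair on O6 attacks C7 while the electrons of the bond to C8 fall back toward C9. It thought that a ring this small would be distorted and poor in orbital overlap. It reasoned that the lone pair on oxygen could ease this somewhat. The forecaster judged the hydroxy alkyne to be a high-energy species, so the step should cost energy overall. From these two points it expected a considerable climb. The forecaster inferred that a transition state on such a climb should look like the products. It expected the new bond to oxygen to be fairly short already, and it expected the old bond to oxygen to be substantially stretched.

That is all one can say from the drawing. I turn to the optimised saddle point and begin with geometry. How close has O6 come to C7? The saddle point has a C7-O6 distance of 1.56 Å at the transition state, against a C7-O6 distance of 1.37 Å at the product end of the path. On this distance, the blind forecast of 1.85 Å for C7-O6 at the transition state came out 0.29 Å too long.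

Next the bond that O6 leaves. It starts from a C9-O6 distance of 1.36 Å at the reactant end of the path, and the saddle point shows a C9-O6 distance of 2.00 Å at the transition state. The forecast of 1.95 Å for C9-O6 came out 0.05 Å too short, which counts as a hit.

The third bond of the ring is the carbon-carbon bond that is cut. The optimised structures have a C8-C7 distance of 1.48 Å at the reactant end of the path and a C8-C7 distance of 1.73 Å at the transition state.

Lengths are one measure. I also want to know how far each bond has come electronically. A convention is needed for that: bond orders are Wiberg bond orders in the IAO basis and charges are IAO charges, at B3LYP-D3(BJ)/def2-SVP. With it, C7-O6 has covered 69% of the way to its product bond order at the transition state, and C9-O6 has covered 73% of the way to its product bond order. For the carbon-carbon bond, C8-C7 has covered 42% of the way to its product bond order. I note that C7-O6 is further along than C8-C7 at the transition state, and that C9-O6 is further along than C8-C7 at the transition state. The bond that stays in the alkyne fragment appears as C9-C8 with a bond order of 2.03 at the transition state. Over the whole ring, on average the three forming and breaking bonds stand at 61% of their change in bond order. Where on the path does that put the saddle point? As to its position, the blind forecast that the transition state would be late holds: the transition state is late.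

How does the path run? In the calculation, along the path the bonds change in one stage. The saddle point has a single imaginary frequency of 560i cm-1. Within that motion, of the stretching of the three forming and breaking bonds in the imaginary mode, C9-O6 makes up 48%.

Only the energies are left. I fix the convention before any of them: unless something else is named, an energy here is an electronic energy at M06-2X/def2-TZVP on geometries from B3LYP-D3(BJ)/def2-SVP in the gas phase, and a barrier is counted from the minimum at the reactant end of the path. I take the ends of the path before the top. The calculation gives a reaction energy in electronic energy between the minima at the two ends of the path at M06-2X/def2-TZVP//B3LYP-D3(BJ)/def2-SVP in the gas phase that comes to 28.6 kcal/mol. Then the height of the saddle point. The optimisation level itself yields a barrier of 94.8 kcal/mol in electronic energy above the minimum at the reactant end of the path at B3LYP-D3(BJ)/def2-SVP in the gas phase. A second functional on the same geometries yields a barrier of 95.9 kcal/mol in electronic energy above the minimum at the reactant end of the path at ωB97M-V/def2-TZVP//B3LYP-D3(BJ)/def2-SVP in the gas phase. The value I keep for the comparison is a barrier of 98.1 kcal/mol in electronic energy above the minimum at the reactant end of the path at M06-2X/def2-TZVP//B3LYP-D3(BJ)/def2-SVP in the gas phase. Against that number, the blind forecast of 56.0 kcal/mol for the barrier in electronic energy above the minimum at the reactant end of the path at M06-2X/def2-TZVP//B3LYP-D3(BJ)/def2-SVP in the gas phase came out 42.1 kcal/mol too low.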